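The bonds to be made and broken are named on the labelled reaction `Clc1ccc(-c2cc[n:8][c:4]([N:5]=[N+:7]=[N-:1])c2)cc1>>Clc1ccc(-c2cc[n:8]3[n:1][n:7][n:5][c:4]3c2)cc1`. The step drawn here, read from left to right, is an azide-tetrazole ring closure. One new bond forms, N8-N1, and it joins the ring nitrogen of the pyridine to the terminal nitrogen of the azide group. No bond breaks outright between the two drawn structures. Further bonds change their order. C4-N5, drawn as a single bond in the reactant, gains double-bond character, while N5-N7 and C4-N8 become single bonds in the Kekulé form of the product. N7-N1, drawn as a double bond in the azide group, becomes a bond of the new ring, and its computed bond order goes down, though it stays double in that Kekulé form.

The atoms can be followed one at a time. In the reactant, C4 is the pyridine carbon directly bonded to N8, and it bears the azide group through N5. The chain runs from C4 to N5, then to N7, then to N1. As drawn, N7 carries a positive formal charge and N1 a negative one. N1 has a single neighbour, N7, and N8 has two, both of them ring carbons. In the product, N1 has two neighbours, N7 and N8, while N8 has three: C4, N1 and its other ring carbon. The formal charges are gone from the drawing of the product.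

The chain of three nitrogens and the two ring atoms N8 and C4 now make up a five-membered tetrazole ring of four nitrogens and one carbon. This ring is fused to the six-membered pyridine ring, and the two rings share N8 and C4. Reactant and product are isomers, with no atom gained or lost.

N8 bears no substituent. The other ring neighbour of C4 is a carbon carrying hydrogen, and the other ring neighbour of N8 is likewise a carbon carrying hydrogen. The one further substituent on the pyridine ring is a chlorophenyl group, with its chlorine at the para position of the phenyl ring. It stands on the ring carbon opposite N8, two ring bonds from C4, and it is present unchanged on both sides of the reaction.

At B3LYP-D3(BJ)/def2-SVP in the gas phase: electronic energies, counted from the minimum at the reactant end of the path; a bond's progress is the share made of its change in Wiberg bond order between the path's two ends. 20.6 kcal/mol is the barrier, +1.5 kcal/mol the reaction energy. At the saddle point N8-N1 measures 1.98 Å (bond order 0.45). The forming bond has come 37% of its way at the saddle point; the 382 steps of its class computed alike show a median of 36%, eight of ten between 23% and 39%: this step lies inside that span. Of these steps the half with a reaction energy of +0.9 kcal/mol or under has its saddle points at a median of 25%, the other half at 38%: in this class the bonds have come less far at the saddle points of the steps with the lower reaction energies; this step is of the half with the higher reaction energies. Three classes computed alike, in the order of their median reaction energies, each with that median and with the median of how far the bonds have come at its saddle points: a Diels-Alder reaction with an alkyne as the dienophile, 78 steps: -54.9 kcal/mol, 29%; a 1,3-dipolar cycloaddition of an azimine to an alkene, 45 steps: -26.9 kcal/mol, 39%; this step's class, 382 steps: +0.9 kcal/mol, 36%. Eight of ten or more of the steps of this step's class keep within 13 points of its median; allow for as much on a next step of the class; less far the lower that next step's reaction energy. With the geometries unchanged, a better level, ωB97M-V/def2-TZVP, gives this step a reaction energy of -4.0 kcal/mol. In electronic energy the step is therefore downhill, not uphill. At ωB97M-V/def2-TZVP the median reaction energy for this step's class would be about -5 kcal/mol in place of +0.9 kcal/mol, so over half of the steps counted for it are downhill, not uphill.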